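Student: How does the methoxy group get from one carbon to the other in `OC[C:5]#[N:8].[H]/N=[CH:1]/[O:7]C>>[H]/N=[CH:1]/[N:8]=[C:5](/CO)[O:7]C`, and how high is the hill?

Tutor: Look at what sits around the reacting atoms. In `OC[C:5]#[N:8]` the cyano carbon C5 carries a hydroxymethyl group and is triply bonded to N8. In `[H]/N=[CH:1]/[O:7]C` the carbon C1 bears one hydrogen, is doubly bonded to a nitrogen that carries a hydrogen, and is singly bonded to O7, whose other neighbour is a methyl group. In the product `[H]/N=[CH:1]/[N:8]=[C:5](/CO)[O:7]C` the oxygen O7 is bonded to C5, and N8 is bonded to C1. Between the two pictures N8-C1 forms, C5-O7 forms, and C1-O7 breaks. The triple bond is drawn as a double bond in the product. The four atoms C1, O7, C5 and N8 make up a ring of four at the transition state.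

What would one expect from the drawings alone? The forecaster reasoned that moving an alkoxy group across a four-membered ring should be costly. It reasoned that the cyano nitrogen would be a poor nucleophile and that the carbon it attacks would be only mildly electrophilic. The forecaster thought the hydroxymethyl and methyl groups would change this expectation hardly at all. On the geometry, the forecaster expected the attack by nitrogen to be further along than the release of oxygen. The forecaster pictured the new carbon-nitrogen contact as already fairly short, and it thought that the old carbon-oxygen bond would be stretched a good deal while keeping some bonding. It argued that the oxygen should stay near enough to reach the cyano carbon.

Now the saddle point itself. The calculation gives lengths of 1.94 Å for N8-C1 and 1.60 Å for C5-O7 and 1.70 Å for C1-O7 at the transition state. On the new bond to nitrogen: the forecast of 1.75 Å for N8-C1 was 0.19 Å too short. On the bond that oxygen gives up: the forecast of 1.95 Å for C1-O7 was 0.25 Å too long. For the two partial bonds that O7 has at this geometry, C1-O7 at the transition state, 1.70 Å, is longer than C5-O7, 1.60 Å.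

How far has each bond come? A word on definitions is needed here: bond orders are Wiberg bond orders in the IAO basis and charges are IAO charges, at B3LYP-D3(BJ)/def2-SVP on the data set's geometries. With that, the calculation finds that N8-C1 stands at 37% of its change in bond order at the transition state, that C5-O7 stands at 56% of its change in bond order, and that C1-O7 stands at 49% of its change in bond order. The former triple bond shows a bond order of 2.19 for C5-N8. On the comparison of the nitrogen attack with the oxygen release: the blind forecast that N8-C1 would be further along than C1-O7 at the transition state has the numbers leaning against it: they put C1-O7 ahead, though not by enough on every measure for a firm call. Over the whole ring, the three forming and breaking bonds have made 47% of their change in bond order on average at the transition state, and this is a central transition state.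

Where does the charge sit in the ring? The calculation puts a charge of -0.37 e on N8 at the transition state and a charge of -0.29 e on O7, while the two carbons show a charge of 0.23 e on C1 and a charge of 0.23 e on C5.

Only now the energies, with the convention stated once: unless something else is named, an energy here is an electronic energy at B3LYP-D3/TZVP in the gas phase, and a barrier is counted from the separate reactants, each as the data set optimised it on its own. The RGD1 data set reports no path followed from this saddle point at a DFT level; it assigned the saddle point to this reaction with a trained classifier; the energies, at B3LYP-D3/TZVP, are the set's own, and the bond orders and charges are ours, at B3LYP-D3(BJ)/def2-SVP on the set's geometries. For the forward direction the calculation gives a barrier in electronic energy at B3LYP-D3/TZVP in the gas phase (above the separate reactants, each as the data set optimised it on its own) that comes to 62.6 kcal/mol. On the height of the hill: the blind forecast of 42.0 kcal/mol for the barrier in electronic energy at B3LYP-D3/TZVP in the gas phase (above the separate reactants, each as the data set optimised it on its own) was 20.6 kcal/mol too low. Comparing the two sides, the calculation gives a reaction energy of -11.5 kcal/mol in electronic energy at B3LYP-D3/TZVP in the gas phase (between the molecules of the two sides, each as the data set optimised it on its own). For the way back, the product faces a 74.2 kcal/mol reverse barrier in electronic energy at B3LYP-D3/TZVP in the gas phase (above the product as the data set optimised it on its own).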